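We put the drawing on the board: `c1ccc(/N=N/[CH:3]=[CH:6]/[N:8]2[CH2:4][CH2:2][N:5](c3ncccn3)[CH2:1][CH2:7]2)cc1`. We begin at the far left with the phenyl ring and walk along the chain. The phenyl ring carries an azo group, the azo group runs into the vinyl unit C3-C6, and C6 carries N8, the first ring atom we reach. From N8 we step around the ring through C4, C2, N5, C1 and C7 and come home to N8. The bridges C4-C2 and C1-C7 each hold a pair of methylene carbons, and N5 sits opposite N8. N5 carries a pyrimidine ring, bonded through the carbon between its ring nitrogens, and that ring ends the drawing. The moving part is the chain C7-C1-N5-C2-C4-N8, the whole ring read from C7 around to N8. What happens here is a piperazine ring moving out of its chair. Every bond in the drawing stays in place along the way. OrbMol v2 (a neural network potential) yielded energies and coordinates. Before we look at any result, we set down the blind forecast.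

The forecaster saw that neither ring nitrogen was an ordinary pyramidal amine: N5 gave its lone pair to the electron-poor pyrimidine, and N8 was the donor end of a push-pull chain running through C6-C3 into the azo group and the phenyl ring, with N8 probably the flatter of the pair. Flat nitrogens, the forecaster reasoned, soften a ring, as torsions around them cost less than torsions around saturated carbons, and the route out of the chair should therefore be somewhat cheaper than in a cyclohexane-like ring. Only the methylene bridges, C1-C7 and C2-C4, still kept a real eclipsing cost at the saddle point. Against that, the substituents had to stay conjugated while the ring moved, and twisting rotated the nitrogen planes against the pyrimidine and vinyl planes, losing some overlap and changing contacts between ring hydrogens and the pyrimidine nitrogens or the vinyl hydrogen. The nitrogens could pyramidalize a little and the substituents could counter-rotate, and the forecaster judged this penalty modest. The forecast was a barrier a little under the cyclohexane value, with a twist-boat product well above the chair and only a little reverse barrier left.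

Now we turn to the calculation. The potential aims to copy ωB97M-V in def2-TZVPD. We follow the ring along the path, point by point. The two minima are a chair and a boat-like form. The total pucker of the ring goes from 0.54 Å in the chair to 0.58 Å at the saddle and to 0.70 Å in the boat-like form. In the chair the sum of the three bond angles at N8 is about 350°, at the transition state 360°, in the boat-like form about 360°. The tilt about C6-N8, counted from flat, measures about 0° in the transition structure. How much does it cost to leave the chair? The scale is gas-phase electronic energy, from the starting minimum. The path climbs over a 5.9 kcal/mol barrier. The path was traced from a single starting conformer. The end lies 2.1 kcal/mol above the start. The boat-like form faces a barrier of 3.8 kcal/mol for the way back. We hold these numbers against the forecast on the board. For the barrier the forecast came to 9.0 kcal/mol, 3.1 kcal/mol too high. For end minus start the forecast was 5.0 kcal/mol, 2.9 kcal/mol too high. We finish with what lies beyond this path. Other ways out of this chair, and the other chair, were not computed.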